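`C=C[C:7](=O)[CH2:5][CH:1](C)N>>C[C:1](N)=[CH2:5].C=C[CH:7]=O` is the first reaction, and `C[C@@H:10]([OH:9])[CH2:3][CH:4]=O>>C[CH:10]=[CH2:3].O=[CH:4][OH:9]` is the second reaction. How close do the barriers of the breakup of a beta-amino vinyl ketone into an enamine and propenal and the breakup of a beta-hydroxy aldehyde into propene and formic acid lie, in electronic energy and in free energy?

The reactant of the first reaction is a beta-amino vinyl ketone. Its carbonyl carbon C7 carries the ketone oxygen, a vinyl group and the methylene carbon C5. C5 is joined to C1, and C1 bears a methyl group, an amino group and the hydrogen H1. The bonds to hydrogen sit on the vinyl group, on C5, on C1, on the methyl group and on the amino nitrogen. The hydrogen H1 ends on C7: C1-H1 breaks and C7-H1 forms. The chain parts at C5-C7, which breaks. C1-C5 rises to a double bond. Two bonds break in this reaction and one forms, and at the transition state the reacting atoms C1, C5, C7 and H1 form a ring of four atoms. At the end, C7 is an aldehyde carbon with the former H1 as its hydrogen. The vinyl group stays joined to C7, and the molecule that carries them is propenal. C1 and C5 are now the two carbons of the double bond of the enamine. The amino group and the methyl group stay on C1, which at the start was a saturated carbon and now is a doubly bonded one.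

The reactant of the second reaction is a beta-hydroxy aldehyde. Its aldehyde carbon C4 carries the carbonyl oxygen and its own hydrogen, and it is joined to the methylene carbon C3. C3 is joined to C10, and C10 bears a methyl group, a hydrogen and the hydroxyl oxygen O9. The drawing marks C10 as a stereocentre, and the product side has none. The bonds to hydrogen sit on the methyl group, on C10, on C3, on C4 and on O9. The hydroxyl group moves across whole: C10-O9 breaks and O9-C4 forms, while the hydrogen of O9 stays on O9. C3-C4 breaks, and C10-C3 rises to a double bond. Here too two bonds break and one forms, and at the transition state the reacting atoms C3, C4, O9 and C10 form a ring of four atoms. At the end, C4 is the carbon of formic acid, with its hydrogen, its carbonyl oxygen and O9 as a hydroxyl group. C10 and C3 are the two carbons of the double bond of propene.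

The two drawings share a plan. In each reactant a methylene carbon stands between a carbonyl carbon and a carbon that bears a group on nitrogen or oxygen. In each, the bond from the methylene carbon to the carbonyl carbon breaks, and the methylene carbon ends in a carbon-carbon double bond with its other neighbour. What travels to the carbonyl carbon is another matter. In the ketone it is a hydrogen, and the amino group stays where it is. In the aldehyde it is a hydroxyl group, which leaves its carbon. The ketone carbon thus turns into an aldehyde carbon, and the aldehyde carbon into an acid carbon. The reactants differ in much else: one has nitrogen and a vinyl group, the other a hydroxyl group and an aldehyde group.

Across the two drawings, one or more of the bonds that form or break in the first reaction end at a hydrogen atom, in the second reaction none does; both start from one molecule and end as more than one; the two are paired because their electronic barriers lie within 5.0 kcal/mol, their heavy atoms within three, they share no molecule and are not of one class.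

All barriers here stand at ωB97M-V/def2-TZVP on geometries from B3LYP-D3(BJ)/def2-SVP in the gas phase; each barrier is counted from the minimum at the reactant end of the path. Zero-point and thermal terms come from a frequency calculation at B3LYP-D3(BJ)/def2-SVP, at 298.15 K.

For the first reaction, in kcal/mol: 60.2 in electronic energy, 56.8 with zero-point energy, 56.3 as an enthalpy, 58.3 as a free energy (harmonic, 1 atm), 57.6 as a free energy (low modes after Grimme, 1 M). From electronic energy to free energy, the second reaction's barrier in kcal/mol reads 59.4 (electronic energy), 57.5 (zero-point energy added), 57.2 (enthalpy), 58.3 (free energy, harmonic, 1 atm), 58.0 (free energy, low modes after Grimme, 1 M).

From 1 atm to 1 M neither free-energy barrier moves: in each reaction one species becomes one saddle point. The low modes' treatment after Grimme moves the first reaction's barrier by -0.7 and the second's by -0.3 kcal/mol in the last step, apart from the standard state.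

In electronic energy and in free energy (low modes after Grimme, 1 M) alike the two barriers lie within 1.0 kcal/mol of each other. Step by step, the first reaction's barrier less the second's changes by -1.5 with zero-point energy, by -0.2 on the way to enthalpy, by +0.9 on the way to free energy and by -0.4 kcal/mol in the last step: together -1.2 kcal/mol, from +0.8 kcal/mol in electronic energy to -0.4 kcal/mol in free energy (low modes after Grimme, 1 M); a plus raises the first reaction's barrier against the second's. Of the four steps zero-point energy moves the gap most; in 81 of every 100 pairs of this kind (a hydrogen at the changing bonds in one reaction alone; both from one molecule to more than one) chosen as this one is, computed alike, in which one step leads at all, the same step leads; the parts of zero-point energy and of the step to free energy have opposite signs. Zero-point energy shifts the first reaction's barrier by -3.4 and the second reaction's by -1.9 kcal/mol; the lower of the two steps is the first reaction's.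

In the amino ketone, C1-H1 sits on the carbon that bears the amino group and the methyl group, next to the methylene carbon C5. The drawings show eleven bonds to hydrogen at the start of the first reaction and eight at the start of the second. Above 2,500 cm-1 the first reaction has eleven modes in the reactant and ten at the saddle point, the second eight and eight; in both the first count equals the number of bonds to hydrogen atoms; C1-H1, the one bond to hydrogen that breaks in the first reaction, stands beside one such mode that is missing at its saddle point; the second reaction has no bond to hydrogen that breaks and keeps every such mode. The first reaction's zero-point step has -4.0 from the modes above 2,500 cm-1 and +0.6 kcal/mol from all other modes together, the second's +0.5 and -2.4 kcal/mol: the part of the modes above 2,500 cm-1 is the lower in the first reaction. As in 82 of 100 pairs of this kind, the reaction with a hydrogen among the atoms whose bonds form or break has the lower zero-point step; this share is counted over all pairs of the kind, and asks only which zero-point step is the lower. Stretches of bonds to hydrogen make up the modes above 2,500 cm-1; the first reaction's saddle point has one such stretch fewer than the reactant, that of the bond to hydrogen that breaks, and that stretch's zero-point energy comes off the barrier; of the gap of 4.5 kcal/mol that the modes above 2,500 cm-1 put between the two zero-point steps, all other modes together close 3.0 kcal/mol again.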